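The forecaster pictured in `[CH:6]#[N+:7][CH2-:4].COCC[C:1]#[CH:5]>>COCC[C:1]1=[CH:5][CH:6]=[N:7][CH2:4]1` a dipole with two unequal ends meeting a plain alkyne. The step drawn here, read from left to right, is a 1,3-dipolar cycloaddition of a nitrile ylide to an alkyne. Partner A is `[CH:6]#[N+:7][CH2-:4]`, which bears C4, C6 and N7, and partner B is `[CH:5]#[C:1]CCOC`, which bears C1 and C5.

The drawing can be read atom by atom. In partner A the nitrogen N7 stands between C6 and C4, with a formal positive charge on N7 and a formal negative charge on C4. C6 carries one hydrogen and C4 carries two. In partner B the triple bond C5-C1 has a hydrogen on C5, while C1 bears a chain of two methylene groups that ends in a methoxy group. Two bonds form as drawn: C6-C5 and C4-C1. C4 is thus joined to the carbon that bears the chain. The product is drawn with a five-membered ring. Its sequence runs C1, C5, C6, N7, C4 and back to C1, and C5-C1 is drawn there as a double bond, as is C6-N7, which was a triple bond in partner A. The chain with its ether oxygen stands outside the ring.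

The forecaster judged partner A to be a very reactive, electron-rich dipole. It judged partner B to be neither activated nor strongly polarized, since the ether oxygen of the chain should sit too far from C1 to conjugate. The closure of the ring was thought to be strongly exothermic. The reactive dipole should ease the climb, while the unactivated alkyne should keep a real barrier in place. From these two considerations the forecaster inferred a figure for the barrier above the complex of the two partners. With so strong a driving force the transition state should be early, and both forming bonds should still be long. The forecaster reasoned that C4 would carry most of the nucleophilic density, which is probably mistaken, as the nucleophilic end of a simple nitrile ylide is usually the nitrile carbon, here C6; on the forecaster's premise C4-C1 should be the shorter bond despite the chain on C1. On the same reasoning C6-C5 should lag, because C6 would be less polarized and the ylide would have to bend to reach it.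

The geometry of the saddle point comes first. The optimised structure holds a C4-C1 distance of 2.45 Å at the transition state. The forecast of 2.30 Å for C4-C1 is 0.15 Å shorter than the calculated value and counts as a hit. On the other new bond the calculation has a C6-C5 distance of 2.44 Å, and the forecast of 2.45 Å for C6-C5 is 0.01 Å longer than the calculated value and counts as a hit. Set side by side, C6-C5 at the transition state, 2.44 Å, and C4-C1, 2.45 Å, are about the same. The closed ring then carries a C6-C5 distance of 1.47 Å at the product end of the path and a C4-C1 distance of 1.51 Å.

Distances alone leave open how much bonding has developed at the saddle point. Bond orders are Wiberg bond orders in the IAO basis and charges are IAO charges, at B3LYP-D3(BJ)/def2-SVP. On that scale the structure has C6-C5 with a bond order of 0.23 at the transition state and C4-C1 with a bond order of 0.21. On the way to the ring, C6-C5 has covered 20% of the way to its product bond order, and C4-C1 has covered 21% of the way to its product bond order. The two forming bonds have made 20% of their change in bond order on average. As for the position of the saddle point along the path, the blind forecast that the transition state would be early holds: the saddle point is early. C4-C1 and C6-C5 are about equally far along at the transition state, with a synchronicity of 0.96 at the transition state. Along the path C4-C1 and C6-C5 change together, and along the path the bonds change in one stage. Within the partners themselves the structure has C5-C1 with a bond order of 2.63 at the transition state and N7-C4 with a bond order of 1.47.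

The frontier orbitals of the two molecules come next. Partner A has the HOMO of partner A at -5.8 eV at B3LYP-D3(BJ)/def2-SVP and the LUMO of partner A at -0.5 eV at B3LYP-D3(BJ)/def2-SVP. Partner B has the HOMO of partner B at -7.0 eV at B3LYP-D3(BJ)/def2-SVP and the LUMO of partner B at 1.0 eV at B3LYP-D3(BJ)/def2-SVP. Across the pair the orbitals are spaced by a gap of 6.6 eV from the HOMO of partner B to the LUMO of partner A at B3LYP-D3(BJ)/def2-SVP, beside a gap of 6.8 eV from the HOMO of partner A to the LUMO of partner B at B3LYP-D3(BJ)/def2-SVP.

Energies close the account of the step. For what follows, energies are given in electronic energy at M06-2X/def2-TZVP//B3LYP-D3(BJ)/def2-SVP in the gas phase, unless something else is named, and a barrier is counted from the complex of the two partners. The step as a whole comes to a -87.1 kcal/mol reaction energy in electronic energy between the minima at the two ends of the path at M06-2X/def2-TZVP//B3LYP-D3(BJ)/def2-SVP in the gas phase. Deforming each partner to its shape at the saddle point has a price, and the electronic distortion energy of partner B at B3LYP-D3(BJ)/def2-SVP in the gas phase, 7.7 kcal/mol, is smaller than that of partner A, 10.6 kcal/mol. Against that price stands an electronic interaction energy of -9.9 kcal/mol between the two distorted partners at the transition state at B3LYP-D3(BJ)/def2-SVP in the gas phase. Counted from the separated molecules, the profile shows a barrier in electronic energy above the separated molecules at B3LYP-D3(BJ)/def2-SVP in the gas phase that comes to 8.5 kcal/mol. Last comes a barrier in electronic energy above the complex of the two partners at M06-2X/def2-TZVP//B3LYP-D3(BJ)/def2-SVP in the gas phase that comes to 13.2 kcal/mol. The blind forecast of 11.0 kcal/mol for the barrier in electronic energy above the complex of the two partners at M06-2X/def2-TZVP//B3LYP-D3(BJ)/def2-SVP in the gas phase lies 2.2 kcal/mol under the calculated value.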